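`[RhH2+:1]<-1<-2(<-[CH2:2]=[CH:4]1[C@@H](c1ccccc1)C1C(=O)C=CC(=O)C=1)(<-[OH]C)<-[P:6](C)(CCC[P:5]2(C)C)C>>[RhH+:1]<-1(<-[P:5](C)(C)CCC[P:6]1(C)C)([C@H:4]([CH3:2])[C@@H](c1ccccc1)C1=CC(=O)C=CC1=O)<-[OH]C`

C2-H1 forms while Rh1-H1 and Rh1-C2 turn into an agostic contact. The step is a hydride shift from a cationic rhodium dihydride to the end carbon of a bound alkene. Arrows in the drawing mark atoms through which ligands lend electrons to the metal, and neighbouring carbons with arrows are held side-on as one unit. The geometries and energies are those of OrbMol v2, a neural network potential. The ligands on Rh1 at the start include bis(dimethylphosphino)propane and methanol. A chain of three carbons joins P5 and P6, closing a six-membered ring with Rh1, and a second hydrogen sits on the metal beside H1. The alkene C2-C4 ends in a methylene carbon, C2, while C4 carries a carbon bearing a phenyl ring and a six-membered ring with two carbonyl groups. In the final drawing, C4 is attached to Rh1 through a single bond and C2 has become a methyl group. At the start the alkene is already lined up with the bond from Rh1 to H1.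

A blind forecast was made from the structures, the kind of step and a remark on the starting form, with no number in view. The forecaster took the metal for a cationic rhodium centre held by a flexible chelate of electron-rich phosphorus donors, with methanol as a weak, labile ligand. A hydride seemed an excellent migrating group, as its spherical orbital can bond to C2 while still bonding to Rh1, and the aligned alkene promised little reorganisation and a low barrier. The remaining hydride and the positive charge were thought to make the bound alkene more electrophilic (mistakenly in the case of the hydride, which is a strong σ donor), while the phosphorus donors pushed electron density onto the metal and helped the hydrogen leave. Against this, the forecaster weighed that H1 goes to the terminal carbon C2, which leaves the metal on the substituted carbon C4 as a secondary alkyl whose branch of phenyl and quinone rings crowds the phosphorus methyl groups and methanol. That crowding was judged to lift the saddle point above that of a simple terminal alkene, while lost back-donation and the remote quinone counted for little. The forecaster therefore settled on a low barrier and a fairly early to intermediate saddle point, with Rh1-H1 only a little stretched and H1 close to both Rh1 and C2.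

One arrangement of the ligands was computed, and the system is a cation with one charge, taken without a counterion. OrbMol v2 approximates ωB97M-V/def2-TZVPD; a small network trained at that level on like steps corrected its electronic energies. The electronic energies include no zero-point energy, while a hydrogen moves in this step. The zero is the first minimum, with gas-phase electronic energy. The computation returns a saddle point 4.4 kcal/mol above the start. A single initial conformer lies behind the barrier. For the barrier the forecast stood at 6.0 kcal/mol, 1.6 kcal/mol too high. The end lies at 0.0 kcal/mol against the start, which counts as level. Rh1-H1 runs from 1.58 Å at the start to 1.63 Å at the transition state and to 1.84 Å at the end. The forecast of 1.66 Å for Rh1-H1 at the transition state came out 0.03 Å too long. At the start Rh1-C2 is 2.27 Å, at the saddle point 2.24 Å, at the end 2.31 Å. Rh1-C4 is 2.14 Å at the saddle point and 2.06 Å at the end. C4-C2 goes from 1.37 Å at the start to 1.42 Å at the saddle and to 1.49 Å at the end. The angle Rh1-H1-C2 goes from 72° at the start to about 90° at the transition state and to 97° at the end. The chelate takes part as well: at the start Rh1-P5 is 2.38 Å, at the saddle point 2.32 Å, at the end 2.23 Å, and Rh1-P6 runs from 2.27 Å through 2.30 Å at the saddle to 2.35 Å. The saddle-point length of C2-H1 is left out, as the method fixes it less well. C2-H1 is 1.19 Å at the end, and at the end H1 and C2 are held by Rh1 in an agostic contact, which the drawing does not show.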